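Notes to self on this cycloaddition, `CO[c:7]1o[cH:3][cH:1][cH:5]1.N#C/[CH:9]=[CH:2]/Cl>>CO[C@:7]12O[C@H:3]([CH:1]=[CH:5]1)[C@@H:9](C#N)[C@@H:2]2Cl`. Start with what sits where. In `CO[c:7]1o[cH:3][cH:1][cH:5]1` the ring is five-membered, with the oxygen between C7 and C3. C7 bears the methoxy group; C3, C1 and C5 each bear a hydrogen. In `N#C/[CH:9]=[CH:2]/Cl` the cyano group stands on C9 and the chlorine on C2, on opposite sides of the double bond as drawn. C7-C2 forms and C3-C9 forms. C5-C1 rises to a double bond, while C7-C5, C1-C3 and C2-C9 each drop to a single bond. The reacting atoms form a ring of six atoms at the transition state, which is exo. The product `CO[C@@]12C=C[C@@H](O1)[C@@H](C#N)[C@@H]2Cl` is a bicycle bridged by the ring oxygen.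

What would one say with no numbers at hand? The forecaster reasoned that the methoxy group feeds electrons into the ring carbons that bond, and that the flow would run toward the alkene with the cyano group. It reasoned that the cyano group and the chlorine both polarise the alkene, so the climb should be easy for a cycloaddition of this type. For the energy of reaction, the forecaster argued that the five-membered ring gives up its special stabilisation, and that the release of energy should therefore stay limited.

Convention before any energy: what follows is electronic energy at ωB97M-V/def2-TZVP on geometries from B3LYP-D3(BJ)/def2-SVP in the gas phase wherever nothing else is named, with each barrier counted from the separated molecules. For the saddle point the calculation finds a barrier in electronic energy above the separated molecules at ωB97M-V/def2-TZVP//B3LYP-D3(BJ)/def2-SVP in the gas phase that comes to 19.1 kcal/mol. The blind forecast of 16.5 kcal/mol for the barrier in electronic energy above the separated molecules at ωB97M-V/def2-TZVP//B3LYP-D3(BJ)/def2-SVP in the gas phase came out 2.6 kcal/mol too low. Across the whole step there is a -17.7 kcal/mol reaction energy in electronic energy between the separate, relaxed molecules of the two sides at ωB97M-V/def2-TZVP//B3LYP-D3(BJ)/def2-SVP in the gas phase. On that quantity, the blind forecast of -15.0 kcal/mol for the reaction energy in electronic energy between the separate, relaxed molecules of the two sides at ωB97M-V/def2-TZVP//B3LYP-D3(BJ)/def2-SVP in the gas phase came out 2.7 kcal/mol too high.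

Now, from where is the barrier counted? The two partners also form a complex, and that zero yields a barrier in electronic energy above the complex of the two partners at ωB97M-V/def2-TZVP//B3LYP-D3(BJ)/def2-SVP in the gas phase that comes to 24.6 kcal/mol. With the geometry's own method, counted from the complex of the two partners the barrier in electronic energy at B3LYP-D3(BJ)/def2-SVP in the gas phase is 8.1 kcal/mol higher than counted from the separated molecules. Keep basis-set superposition in mind: with a double-zeta basis, partners that sit close use each other's basis functions, so the complex and the saddle point both come out a few kcal/mol too low relative to the separated molecules.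

Next, the same geometries with other methods: with the saddle point and the minima on both sides kept as optimised at B3LYP-D3(BJ)/def2-SVP, the barrier in electronic energy above the separated molecules in the gas phase comes to 15.8 kcal/mol at B3LYP-D3(BJ)/def2-SVP, 16.5 kcal/mol at M06-2X/6-311+G(d,p), 22.4 kcal/mol at ωB97X-D/def2-TZVP and 19.1 kcal/mol at ωB97M-V/def2-TZVP. Written as shifts, going from B3LYP-D3(BJ)/def2-SVP to M06-2X/6-311+G(d,p)//B3LYP-D3(BJ)/def2-SVP, in electronic energy in the gas phase, moves the barrier, counted from the separated molecules, by 0.6 kcal/mol, which counts as about the same. By contrast, going from B3LYP-D3(BJ)/def2-SVP to ωB97X-D/def2-TZVP//B3LYP-D3(BJ)/def2-SVP, in electronic energy in the gas phase, raises the barrier, counted from the separated molecules, by 6.6 kcal/mol.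

The medium comes at the end of these notes. For toluene, going from the gas phase to a conductor-like polarizable continuum model of toluene at B3LYP-D3(BJ)/def2-SVP, in electronic energy, moves the barrier, counted from the separated molecules, by 0.2 kcal/mol, which counts as about the same, and going from the gas phase to the SMD (solvation model based on density) continuum model of toluene at B3LYP-D3(BJ)/def2-SVP, in electronic energy, moves the barrier, counted from the separated molecules, by 0.3 kcal/mol, which counts as about the same. For acetonitrile, going from the gas phase to a conductor-like polarizable continuum model of acetonitrile at B3LYP-D3(BJ)/def2-SVP, in electronic energy, moves the barrier, counted from the separated molecules, by 0.4 kcal/mol, which counts as about the same, and going from the gas phase to the SMD (solvation model based on density) continuum model of acetonitrile at B3LYP-D3(BJ)/def2-SVP, in electronic energy, moves the barrier, counted from the separated molecules, by 0.0 kcal/mol, which counts as about the same.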